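`[CH:2]#[N+:9][S-:1].COC[C:7](c1ncco1)=[O:4]`

You have to make two bonds here, C2-C7 and S1-O4, and the drawing shows no bond broken outright: `[CH:2]#[N+:9][S-:1].COC[C:7](c1ncco1)=[O:4]>>COC[C@:7]1(c2ncco2)[CH:2]=[N:9][S:1][O:4]1`. Who are the partners? On the left stand the nitrile sulfide `C#[N+][S-]` and the ketone `COCC(=O)c1ncco1`, and on the right stands the ring `COC[C@]1(c2ncco2)C=NSO1`.

The step drawn here, read from left to right, is a 1,3-dipolar cycloaddition of a nitrile sulfide to a carbonyl group. This way round is one of two ways in which these two partners could add; calculation alone does not settle which way such partners take in an experiment.

What do you find on the left side? In the nitrile sulfide, C2 carries one hydrogen and a triple bond to N9. N9 has a formal positive charge, and S1, at the end of the chain, has a formal negative charge. In the ketone, C7 is double-bonded to O4. C7 also bears a methoxymethyl group and an oxazole ring, attached through the ring carbon that lies between the ring's nitrogen and oxygen.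

And on the right? The product is a five-membered ring of two carbons, one nitrogen, one sulfur and one oxygen, and it carries no formal charges. Go round it from C7 and you meet C2, N9, S1, O4 and then C7 again. C7-O4 drops to a single bond, and C2-N9 is drawn as a double bond on this side. What has become of C7? It now has four different neighbours, and it is drawn with a defined configuration.

By reaction energy is meant the difference between the separate, relaxed molecules of the two sides; the energies are electronic, in the gas phase; both levels are run on one set of geometries, from B3LYP-D3(BJ)/def2-SVP. This step's reaction energy is -8.0 kcal/mol at B3LYP/def2-SVP and -15.7 kcal/mol at B3LYP-D3(BJ)/def2-SVP; the shift is -7.7 kcal/mol. In this class, with 63 steps counted, the median shift is -7.3 kcal/mol and eight of ten fall between -9.4 kcal/mol and -5.6 kcal/mol; not among those counted, this step lies inside that span. As to a further step of the class, the reaction energy at B3LYP-D3(BJ)/def2-SVP is estimated as the one at B3LYP/def2-SVP less 7.3 kcal/mol, allowing 2.1 kcal/mol, that span's farthest reach from its median; it is the shift's spread that the margin measures: how near either level comes to the true value is another matter. Worked on this step, -8.0 kcal/mol less 7.3 kcal/mol makes -15.3 kcal/mol, where B3LYP-D3(BJ)/def2-SVP gives -15.7 kcal/mol; the difference, 0.4 kcal/mol, is inside the margin. On the same geometries the more reliable ωB97M-V/def2-TZVP gives this step a reaction energy of -26.3 kcal/mol.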